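The first thought goes to the drawing itself, `COc1cccc[n:2]1.C[CH:1](C)[Cl:3]>>COc1cccc[n+:2]1[CH:1](C)C.[Cl-:3]`. The step drawn here, read from left to right, is a Menshutkin-type alkylation of an azine at nitrogen by an alkyl halide. Partner A is `COc1cccc[n:2]1`, which bears N2, and partner B is `C[CH:1](C)[Cl:3]`, which bears C1 and Cl3. Partner A is a ring of six atoms with a methoxy group on one carbon. That carbon stands next to N2. In partner B, C1 carries two methyl groups as well as Cl3. N2-C1 forms and C1-Cl3 breaks. Both partners are neutral as drawn, and the products carry a positive charge on N2 and a negative charge on Cl3.

The forecaster pictured N2 attacking C1 from the side opposite Cl3. The forecaster reasoned that the two methyl groups on C1 would obstruct this backside approach more than a methyl or primary carbon would. The forecaster judged chloride to be a mediocre leaving group. The methoxy group beside N2 was thought to hinder the approach of a branched alkyl group. The forecaster assumed that the inductive pull of that group would weaken the nucleophilicity of the nitrogen. All three features should push the barrier upward, and the forecaster inferred one figure from them. The forecaster argued that neutral molecules going over to an ion pair should place the saddle point on the product side of the coordinate. The forecaster pictured the carbon-chlorine bond as stretched and the nitrogen-carbon bond as already fairly advanced. The forecaster guessed a length for each of the two bonds. The forecaster concluded that the transition state would be late.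

The calculation begins with the geometry. The optimised saddle point carries a single imaginary frequency of 318i cm-1, and the path runs in one stage. How long are the two bonds there? On the chlorine side the path starts with C1-Cl3 measuring 1.87 Å at the reactant end of the path, and the saddle point has C1-Cl3 measuring 2.53 Å at the transition state. The forecast of 2.45 Å for C1-Cl3 came out 0.08 Å too short, which counts as a hit. On the nitrogen side the path ends with N2-C1 measuring 1.51 Å at the product end of the path, and the saddle point has N2-C1 measuring 2.37 Å at the transition state. The forecast of 2.10 Å for N2-C1 came out 0.27 Å too short.

How far has each bond travelled at the saddle point? The bond orders are of Wiberg's kind, in the IAO basis and the charges are IAO charges, at B3LYP-D3(BJ)/ma-def2-SVP (with p functions on hydrogen). The optimised structure has a bond order of 0.22 for N2-C1 at the transition state and a bond order of 0.34 for C1-Cl3. N2-C1 has covered 24% of the way to its product bond order, while C1-Cl3 has covered 63% of the way to its product bond order. The two forming and breaking bonds have made 44% of their change in bond order on average, and the structure shows a synchronicity of 0.55 at the transition state. The blind forecast that the transition state would be late does not hold: the saddle point is central. Which of the two bonds has moved further? At the transition state, C1-Cl3 is further along than N2-C1, and along the path N2-C1 lags behind C1-Cl3. The motion across the saddle point involves both bonds: of the stretching of the two forming and breaking bonds in the imaginary mode, N2-C1 makes up 47%.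

Now the energies of the step. Barriers are counted from the separated molecules; unless something else is named they are given in electronic energy, in a conductor-like polarizable continuum model of acetonitrile, at PBE0-D3(BJ)/def2-TZVP//B3LYP-D3(BJ)/ma-def2-SVP (with p functions on hydrogen); the geometries were optimised in that medium too. Between the two ends of the step the calculation places a -8.2 kcal/mol reaction energy in electronic energy between the separate, relaxed molecules of the two sides at PBE0-D3(BJ)/def2-TZVP//B3LYP-D3(BJ)/ma-def2-SVP (with p functions on hydrogen) in a conductor-like polarizable continuum model of acetonitrile. What does it cost to bring the partners into the geometry of the saddle point, and what do they return once they meet there? The 1.3 kcal/mol of electronic energy to distort partner A, the 22.0 kcal/mol of electronic energy to distort partner B and the electronic interaction energy of -8.6 kcal/mol between them add up to the barrier of 14.7 kcal/mol in electronic energy above the separated molecules at B3LYP-D3(BJ)/ma-def2-SVP (with p functions on hydrogen) in a conductor-like polarizable continuum model of acetonitrile. The climb from the separated molecules comes out as a 22.7 kcal/mol barrier in electronic energy above the separated molecules at PBE0-D3(BJ)/def2-TZVP//B3LYP-D3(BJ)/ma-def2-SVP (with p functions on hydrogen) in a conductor-like polarizable continuum model of acetonitrile. The blind forecast of 31.0 kcal/mol for the barrier in electronic energy above the separated molecules at PBE0-D3(BJ)/def2-TZVP//B3LYP-D3(BJ)/ma-def2-SVP (with p functions on hydrogen) in a conductor-like polarizable continuum model of acetonitrile came out 8.3 kcal/mol too high.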